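Let us put on the board what the forecaster could see, and what it could not. It had the drawn reactant `C1[N:8]([NH2:4])[CH:7]1[CH:5]=[O:2]`, the drawn product `[H]/[N:4]=[N:8]\C/[CH:7]=[CH:5]\[OH:2]`, the bonds that change, and the questions asked. It had no energy, no length and no bond order from any calculation.

We read the drawing for ourselves. The reactant holds a three-membered ring that contains N8 and C7. N8 carries the amino nitrogen N4, and N4 carries H4. C7 carries the aldehyde carbon C5, and C5 is double-bonded to O2. In the product the former H4 sits on O2, and the small ring is open. O2-H4 forms. N4-H4 breaks, and C7-N8 breaks. On the drawing N8-N4 rises to a double bond, C5-C7 rises to a double bond, and C5-O2 drops to a single bond. The reacting atoms H4, N4, N8, C7, C5 and O2 close a ring of six atoms at the transition state.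

Now the forecast. The forecaster pictured three electron pairs shifting around that cycle in one thermal event. It reasoned that opening the small ring should pull the barrier down from the very start of the stretch. It mistook the aldehyde group on C7 for a substituent that would stabilise the growing carbon-carbon double bond, though the aldehyde carbon C5 is itself one end of that bond, and it thought that the oxygen would take up the hydrogen readily. It argued that the lone pair on the amino nitrogen should ease the new nitrogen-nitrogen double bond. Against this, the forecaster judged that a diazene with an enol would be a poorer reward than a carbonyl product. It also expected the hydrogen to have an awkward way across the cycle. From this balance it guessed its barrier. It expected the ring bond to be clearly stretched at the saddle point, and the new bond to oxygen should still be longer than a finished one. The forecaster concluded that the transition state would lie in the middle of the path.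

We turn to the optimised saddle point and take the ring bond, which starts with C7-N8 at 1.55 Å at the reactant end of the path. At the top of the path we find C7-N8 at 2.11 Å at the transition state. On that distance, the forecast of 1.98 Å for C7-N8 came out 0.13 Å too short, which counts as a hit.

Next the hydrogen. The geometry places N4-H4 at 1.19 Å and O2-H4 at 1.34 Å. The forecast of 1.33 Å for O2-H4 came out 0.01 Å too short, which counts as a hit.

How far has each bond come? One convention before we answer: charges are IAO charges and bond orders are Wiberg bond orders in the IAO basis, at B3LYP-D3(BJ)/def2-SVP. In these terms C7-N8 stands at 67% of its change in bond order at the transition state. For the two bonds to hydrogen, N4-H4 stands at 40% of its change in bond order, and O2-H4 stands at 43% of its change in bond order. Across all of them, on average the three forming and breaking bonds stand at 50% of their change in bond order. As to where the saddle point lies on the path, the blind forecast that the transition state would be central holds: the transition state is central.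

Now the height. Our convention for energies: unless something else is named, an energy here is an electronic energy at ωB97M-V/def2-TZVP on geometries from B3LYP-D3(BJ)/def2-SVP in the gas phase, and a barrier is counted from the minimum at the reactant end of the path. Two other functionals are on the board beside it. The geometry level itself yields a 22.5 kcal/mol barrier in electronic energy above the minimum at the reactant end of the path at B3LYP-D3(BJ)/def2-SVP in the gas phase. A single point on the same geometries has a 30.5 kcal/mol barrier in electronic energy above the minimum at the reactant end of the path at M06-2X/def2-TZVP//B3LYP-D3(BJ)/def2-SVP in the gas phase. The number we came for is a 29.0 kcal/mol barrier in electronic energy above the minimum at the reactant end of the path at ωB97M-V/def2-TZVP//B3LYP-D3(BJ)/def2-SVP in the gas phase. For this barrier, the blind forecast of 28.0 kcal/mol for the barrier in electronic energy above the minimum at the reactant end of the path at ωB97M-V/def2-TZVP//B3LYP-D3(BJ)/def2-SVP in the gas phase came out 1.0 kcal/mol too low, which counts as a hit.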